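`C[C@H:9]1[CH:6]=[CH:3][CH2:5][N:2]=[N:7]1>>C/[CH:9]=[CH:6]\[CH:3]=[CH2:5].[N:2]#[N:7]`

`CC(=O)c1ccc([C@H:9]2[CH:6]=[CH:3][CH2:5][N:2]=[N:7]2)cc1>>CC(=O)c1ccc(/[CH:9]=[CH:6]\[CH:3]=[CH2:5])cc1.[N:2]#[N:7]`

Taken from left to right as drawn, the one reaction is a retro-Diels-Alder loss of dinitrogen from a 3,6-dihydropyridazine to a diene and so is the other.

Same core in the methyl member and the 4-acetylphenyl member: each left-hand side is one molecule with a six-membered ring of four carbons and two nitrogens. Read round that ring, the atoms are C9, C6, C3, C5, N2, N7, and C5 is a methylene. Each right-hand side is two molecules: an open four-carbon chain, C9-C6-C3-C5, and dinitrogen, made of N2 and N7.

Gone on the right-hand side: C9-N7 breaks and C5-N2 breaks, and the ring is open. New there: C9-C6 rises to a double bond, C3-C5 rises to a double bond, and N2-N7, double on the left-hand side, is a triple bond. C6-C3 drops to a single bond.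

The one changed group is the group on C9: a methyl group in the methyl member, and in the 4-acetylphenyl member a benzene ring bound to C9 through one ring carbon, with the acetyl group on the ring carbon opposite. On the left-hand side C9 is a ring carbon bearing one hydrogen and this group, so the group sits directly on an atom whose bonds change. On the right-hand side it sits on that same C9, the end of the chain, with C5 as the methylene end. The acetyl group itself stands on no atom whose bonds change, and next to none.

For both members the reaction energy is taken between the separate, relaxed molecules of the two sides, right-hand side less left-hand side; neither the kind of energy nor the level changes: each number is an electronic reaction energy at B3LYP-D3(BJ)/def2-SVP; two reaction energies within 1.0 kcal/mol of each other are too close to call; otherwise the more negative one is named as the lower; in the solvent model no structure is relaxed again: reactants and products stand as optimised in the gas phase.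

In the gas phase the methyl member shows a reaction energy of -33.0 kcal/mol, the 4-acetylphenyl member one of -35.1 kcal/mol; the two differ by 2.1 kcal/mol, with the 4-acetylphenyl member the lower.

For the reaction energy in a conductor-like polarizable continuum model of acetonitrile the calculation returns -29.7 kcal/mol for the methyl member and -32.4 kcal/mol for the 4-acetylphenyl member; the 4-acetylphenyl member's reaction energy is the lower of the two, by 2.7 kcal/mol.

The difference, the 4-acetylphenyl member's reaction energy less the methyl member's, is what a formal exchange would cost or give: the 4-acetylphenyl member's reaction forwards together with the methyl member's backwards.

The step from the gas phase to the conductor-like model of acetonitrile changes the reaction energy of the methyl member by +3.3 kcal/mol and that of the 4-acetylphenyl member by +2.7 kcal/mol; that takes the difference from -2.1 kcal/mol to -2.7 kcal/mol: a change of 0.6 kcal/mol.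

From 253 reactions of this class 315 pairs were formed and counted: the median shift of a reaction energy is 3.2 kcal/mol in size, the median change of a difference 0.4 kcal/mol; eight in ten differences change by 0.8 kcal/mol or less; of 240 pairs with a lower member in the gas phase, that member is still the lower in the conductor-like model of acetonitrile in 221, the other one in 1, and the call is too close in 18; this pair is part of that count.

In the case of one more pair from this class, estimate the difference in the conductor-like model of acetonitrile by the one in the gas phase; eight times out of ten the two lie within 0.8 kcal/mol; the lower member stays the lower in 221 of 240 pairs that can be ranked; for a single reaction energy the median shift is 3.2 kcal/mol, two times the difference's 0.4 kcal/mol or more; agreement between the two settings is counted; the accuracy of the continuum model is a separate matter.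

This pair's own difference changes by 0.6 kcal/mol between the two settings, within the rule's 0.8 kcal/mol; the ranking is the same both times: the 4-acetylphenyl member lies lower in the gas phase and in the conductor-like model of acetonitrile.

How often such an estimate holds was counted on some computed cases of the class; for further cases it may hold less often.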